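In the reaction as drawn, `c1ccc([C:1]#[N+:6][N-:3][C:2](c2cccnc2)=[CH2:8])cc1>>c1ccc([C:1]2=[N:6][N:3]=[C:2](c3cccnc3)[CH2:8]2)cc1`, a phenyl ring sits on C1 and a pyridine ring sits on C2. The step drawn here, read from left to right, is a 1,5-electrocyclisation of an N-vinyl nitrile imine. The reactant, `[CH2:8]=[C:2]([N-:3][N+:6]#[C:1]c1ccccc1)c1cccnc1`, is an open chain of five heavy atoms, C1, N6, N3, C2 and C8, and both aromatic rings stand outside that chain as substituents. At one end of the chain, C1 carries the phenyl ring and is triply bonded to N6. N6 bears a formal positive charge and is singly bonded to N3, which bears a formal negative charge. N3 is singly bonded to C2. C2 carries the pyridine ring, joined through a ring carbon that is separated from the ring nitrogen by one further carbon, and C2 is doubly bonded to C8. At the other end of the chain, C8 is a terminal methylene carbon with two hydrogens and no other substituent. The pyridine nitrogen and the atoms of the phenyl ring take no part in the bond changes. The two ends of the chain must become bonded, so the new bond C1-C8 forms, and it is the one bond of the step that forms. N3-C2 rises to a double bond. C2-C8 drops to a single bond. C1-N6 is a triple bond in the reactant and a double bond in the product. New in the product, `c1ccc([C:1]2=[N:6][N:3]=[C:2](c3cccnc3)[CH2:8]2)cc1`, is a neutral five-membered ring, in which C8 is a methylene carbon bonded to both C1 and C2.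

The geometries come from B3LYP-D3(BJ)/def2-SVP; the barriers, electronic energies in the gas phase, count from the reactant at its lowest located minimum. This step's barrier reads 17.9 kcal/mol at B3LYP/def2-SVP and 16.0 kcal/mol at B3LYP-D3(BJ)/def2-SVP, a move by -1.9 kcal/mol. The 52 steps of its class computed alike show -1.8 kcal/mol in the median for that change, eight of ten between -2.0 kcal/mol and -1.2 kcal/mol: this step lies inside that span. The barrier at B3LYP/def2-SVP with the class's median added came within 0.6 kcal/mol of the barrier at B3LYP-D3(BJ)/def2-SVP in eight of ten or more of these steps: allow for as much on a next step of the class. On this step itself 17.9 kcal/mol with the median added gives 16.1 kcal/mol, 0.1 kcal/mol from the 16.0 kcal/mol at B3LYP-D3(BJ)/def2-SVP: within that allowance; without the median added the miss is 1.9 kcal/mol; this step is one of the 52 steps counted.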